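We start with `Fc1ccc([N:9]=[N+:5]=[N-:6])cc1.Fc1cc(F)cc([C:1]#[N:2])c1>>Fc1ccc(-[n:9]2[n:5][n:6][n:2][c:1]2-c2cc(F)cc(F)c2)cc1` on the board. Two bonds have to be made, N9-C1 and N6-N2, and no bond has to be broken outright: C1-N2, drawn triple in the cyano group, stays as a bond inside the product, and so does N5-N6 of the azide chain. N9 carries the ring with one fluorine, and C1 carries the ring with two. Closing both new bonds gives a five-membered ring of four nitrogens and one carbon. The step drawn here, read from left to right, is a 1,3-dipolar cycloaddition of an organic azide to a cyano group.

Our saddle point and the minima on both sides are optimised at B3LYP-D3(BJ)/def2-SVP, and every other level we use is a single point on those structures. How high is the barrier at the level of the geometry? And what do those same structures give when we change the functional or the basis set? For our board, energies are given in electronic energy at B3LYP-D3(BJ)/def2-SVP in the gas phase and a barrier is counted from the separated molecules, unless something else is named.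

The saddle point carries a barrier of 21.0 kcal/mol at B3LYP-D3(BJ)/def2-SVP in the gas phase, in electronic energy, above the separated molecules. The whole step comes with a -28.9 kcal/mol reaction energy at B3LYP-D3(BJ)/def2-SVP in the gas phase, in electronic energy, between the separate, relaxed molecules of the two sides.

Now we take one change at a time, and we begin with the basis set held fixed. The saddle point then carries a barrier of 29.4 kcal/mol at B3LYP/def2-SVP//B3LYP-D3(BJ)/def2-SVP in the gas phase, in electronic energy, above the separated molecules. The whole step comes with a -21.0 kcal/mol reaction energy at B3LYP/def2-SVP//B3LYP-D3(BJ)/def2-SVP in the gas phase, in electronic energy, between the separate, relaxed molecules of the two sides. We add one more entry to the board. At B3LYP-D3(BJ)/def2-SVP, in electronic energy, the D3(BJ) dispersion term lowers the barrier, counted from the separated molecules, by 8.4 kcal/mol.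

Next we change the basis set alone. Here the saddle point carries a barrier of 19.5 kcal/mol at B3LYP-D3(BJ)/6-31G(d)//B3LYP-D3(BJ)/def2-SVP in the gas phase, in electronic energy, above the separated molecules. The whole step comes with a -30.6 kcal/mol reaction energy at B3LYP-D3(BJ)/6-31G(d)//B3LYP-D3(BJ)/def2-SVP in the gas phase, in electronic energy, between the separate, relaxed molecules of the two sides. We write the shift beside it: in electronic energy in the gas phase, the change from B3LYP-D3(BJ)/def2-SVP to B3LYP-D3(BJ)/6-31G(d)//B3LYP-D3(BJ)/def2-SVP lowers the barrier, counted from the separated molecules, by 1.5 kcal/mol.

The final entry changes functional and basis set at once. On our structures the calculation gives a barrier of 25.4 kcal/mol at ωB97M-V/def2-TZVP//B3LYP-D3(BJ)/def2-SVP in the gas phase, in electronic energy, above the separated molecules. The whole step comes with a -31.4 kcal/mol reaction energy at ωB97M-V/def2-TZVP//B3LYP-D3(BJ)/def2-SVP in the gas phase, in electronic energy, between the separate, relaxed molecules of the two sides. We close the column with the shift: in electronic energy in the gas phase, the change from B3LYP-D3(BJ)/def2-SVP to ωB97M-V/def2-TZVP//B3LYP-D3(BJ)/def2-SVP raises the barrier, counted from the separated molecules, by 4.4 kcal/mol.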